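`CC[C@:5]1(c2ccco2)[CH2:6][C:7](=O)[O:4]1`

The reactant carries an ethyl group and a furan ring on C5, and the step as drawn is `CC[C@:5]1(c2ccco2)[CH2:6][C:7](=O)[O:4]1>>CC[C:5](c1ccco1)=[O:4].O=[C:7]=[CH2:6]`. The step drawn here, read from left to right, is a [2+2] cycloreversion of a beta-lactone to a ketene and a carbonyl compound. The reactant holds a four-membered ring of one oxygen and three carbons. O4 is bonded to C5 and to the carbonyl carbon C7, and C6, a methylene carbon with two hydrogens, links C5 to C7. The furan ring is joined to C5 through the carbon next to the furan oxygen, and the ethyl group is joined through its methylene carbon. C5 has four different partners and bears the stereo mark of the drawing; the ketone drawn on the right has no stereocentre. Two bonds break: C6-C5 breaks, and O4-C7 breaks. C5-O4 rises to a double bond, and that is the carbonyl group of the ketone, with the furan ring and the ethyl group as its two carbon substituents. C6-C7 rises to a double bond, and that gives the ketene, with C6 as its methylene end and C7 as its central carbon. Every barrier is taken from the reactant at its lowest located minimum; the geometries are those optimised in the gas phase, and a solvent model enters by single-point energies on them; barriers are told in electronic energy, at B3LYP-D3(BJ)/def2-SVP. From a conductor-like polarizable continuum model of acetonitrile to the SMD (solvation model based on density) continuum model of acetonitrile this step's barrier goes from 43.8 kcal/mol to 44.6 kcal/mol, and the shift is +0.8 kcal/mol. Across the 167 steps counted in this class, this change of model moves the barrier by +0.5 kcal/mol in the median; +0.3 kcal/mol to +0.8 kcal/mol covers eight of ten steps; this step belongs to those counted and lies at the upper edge of that span. Turning to a further step of this class, the estimate of the barrier in the SMD model of acetonitrile is the value in the conductor-like model of acetonitrile plus 0.5 kcal/mol; the margin that goes with the estimate is 0.3 kcal/mol, the span's greatest distance from the median; that margin is on the change of model alone; more than half of the median shift is margin here (0.3 kcal/mol of 0.5 kcal/mol): the direction carries to a further step, the size much less so. With this step's own numbers the rule reads 43.8 kcal/mol plus 0.5 kcal/mol, or 44.3 kcal/mol; the barrier computed in the SMD model of acetonitrile is 44.6 kcal/mol, and that leaves 0.3 kcal/mol, inside the margin; with nothing added the gap would be 0.8 kcal/mol. On the same geometries the more reliable ωB97M-V/def2-TZVP puts this step's gas-phase barrier 8.5 kcal/mol higher than B3LYP-D3(BJ)/def2-SVP does.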